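The bonds to be made and broken are read by atom label from the reaction as drawn, `C[N+:6](C)([C@@H:1](c1ccc(Br)cc1)[CH:3]=[CH2:7])[O-:8]>>C[N:6](C)[O:8][CH2:7]/[CH:3]=[CH:1]\c1ccc(Br)cc1`. As drawn, from left to right, this step is a [2,3]-Meisenheimer rearrangement of an allylic amine oxide. C7-O8 is the new bond: O8, the oxide oxygen, joins C7, the terminal methylene carbon of the vinyl group. C1-N6 is the bond that breaks, and it parts the benzylic carbon C1 from the nitrogen N6. The reactant, `[CH2:7]=[CH:3][C@H:1](c1ccc(Br)cc1)[N+:6](C)(C)[O-:8]`, is overall neutral and carries formal charges: N6 is a positive nitrogen bearing two methyl groups, O8 and C1, and O8 bears the negative charge. C1 is a stereocentre as drawn, its four partners being a hydrogen, a para-bromophenyl ring, N6 and C3. C3 carries one hydrogen and stands in a double bond to C7. The product, `C[N:6](C)[O:8][CH2:7]/[CH:3]=[CH:1]\c1ccc(Br)cc1`, has no formal charges: it is a dimethyl hydroxylamine whose oxygen carries the allylic chain. Along that chain, C7-C3 drops to a single bond and C3-C1 rises to a double bond. This double bond is drawn with C7 and the para-bromophenyl ring on the same side. C1, now an alkene carbon, bears one hydrogen and the ring, and the stereocentre of the reactant is gone. A reaction energy is the difference between the reactant and the product, each at its lowest located minimum; the energies are electronic, in the gas phase; both levels are run on one set of geometries, from B3LYP-D3(BJ)/def2-SVP. The reaction energy of this step is -16.8 kcal/mol at B3LYP-D3(BJ)/def2-SVP, -12.7 kcal/mol at ωB97M-V/def2-TZVP: the reaction energy shifts by +4.1 kcal/mol. Among the 91 steps counted for this class, shifts run from +1.3 kcal/mol to +4.1 kcal/mol in eight cases of ten, with a median of +3.3 kcal/mol; among those counted, this step lies at the upper end of that span. For a further step in this class, the class's rule gives that step's reaction energy at ωB97M-V/def2-TZVP as the one at B3LYP-D3(BJ)/def2-SVP plus 3.3 kcal/mol, with a margin of 2.0 kcal/mol (how far that span reaches from its median); what the margin covers is the shift's spread among the counted steps, not the error of either level; the margin, 2.0 kcal/mol, is more than half of the median's 3.3 kcal/mol: the rule tells which way the reaction energy shifts rather than by how much. This step by the rule: -16.8 kcal/mol plus 3.3 kcal/mol comes to -13.5 kcal/mol; at ωB97M-V/def2-TZVP the calculation gives -12.7 kcal/mol, 0.8 kcal/mol away, inside the margin; the rule aside, 4.1 kcal/mol separates the value at B3LYP-D3(BJ)/def2-SVP from the value at ωB97M-V/def2-TZVP.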